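`COC[C:5]1=[CH:4][C:8](=O)[C@H:3]1[Si](C)(C)C>>COC/[C:5]([CH:4]=[C:8]=O)=[CH:3]/[Si](C)(C)C`

`C[Si](C)(C)[C@@H:3]1[C:8](=O)[CH:4]=[C:5]1c1ccccn1>>C[Si](C)(C)/[CH:3]=[C:5](/c1ccccn1)[CH:4]=[C:8]=O`

Each of the two reactions drawn here, read from left to right, is an electrocyclic ring opening of a cyclobutenone to a vinylketene.

The single change between the two structures lies on C5: the methoxymethyl member carries a methoxymethyl group there, joined through its methylene carbon, and the 2-pyridyl member carries a 2-pyridyl group, joined through the ring carbon adjacent to the pyridine nitrogen. The rest of the drawing is common to both. Each reactant contains a four-membered carbocycle made up of C3, C5, C4 and C8. C8 is the carbonyl carbon, C4 bears one hydrogen and is doubly bonded to C5, and C3 bears one hydrogen and a trimethylsilyl group. In both members one bond breaks, C8-C3, and none forms. In the same step, C4-C5 drops to a single bond, C5-C3 rises to a double bond and C8-C4 rises to a double bond. The varied group sits on an atom that neither gains nor loses a bonded neighbour in the ring opening. C5 stands next to C3, one end of the breaking bond, and is separated from C8, the other end, by one atom in either direction around the ring. Each product is an open chain with a ketene at C4 and C8 and an alkene at C3 and C5, where C3 bears the trimethylsilyl group and C5 bears the varied group.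

Both members' barriers are counted from the reactant at its lowest located minimum; both media use one set of geometries, optimised in the gas phase; no lower barrier is named where the two lie within 1.0 kcal/mol; the barriers are given in electronic energy, all of them at B3LYP-D3(BJ)/def2-SVP. In the gas phase, the methoxymethyl member has a barrier of 21.7 kcal/mol and the 2-pyridyl member one of 23.1 kcal/mol: the two lie 1.4 kcal/mol apart, and the methoxymethyl member has the lower barrier. In a conductor-like polarizable continuum model of acetonitrile the calculation gives 22.7 kcal/mol for the methoxymethyl member and 24.0 kcal/mol for the 2-pyridyl member; the methoxymethyl member's is the lower by 1.3 kcal/mol. Between the gas phase and the conductor-like model of acetonitrile the two barriers move by +1.0 kcal/mol (the methoxymethyl member) and +0.9 kcal/mol (the 2-pyridyl member); taken as the 2-pyridyl member's barrier less the methoxymethyl member's, the gap is +1.4 kcal/mol in the gas phase and +1.3 kcal/mol in the conductor-like model of acetonitrile, a move of 0.1 kcal/mol. Among 350 counted pairs that 307 reactions of the class form, the sizes of the moves have these medians: 1.4 kcal/mol for a barrier, 0.4 kcal/mol for a gap; for eight of ten gaps the move is 0.7 kcal/mol or less; 237 of the pairs have a gap that is called in the gas phase: in the conductor-like model of acetonitrile the order is kept in 213 of these, turned round in none and too close to call in 24; this pair is one of those counted. Turning to a further pair of the class, take the gap in the gas phase as the estimate of the gap in the conductor-like model of acetonitrile, usually to within 0.7 kcal/mol; the barriers themselves move at least twice as far: 1.4 kcal/mol in the median against 0.4 kcal/mol; these numbers leave aside how near the continuum model comes to the truth. The gap of this pair moves by 0.1 kcal/mol, which lies within the 0.7 kcal/mol that covers eight cases of ten; and the order stands: the lower barrier is the methoxymethyl member's in the gas phase and in the conductor-like model of acetonitrile.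

How often such an estimate holds was counted on some computed cases of the class; for further cases it may hold less often.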